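I start with what is drawn: `C/N=[CH:5]/N.C[C:1](C)(C)[CH:6]=O>>C[CH:1](C)C.C/N=[C:5](/N)[CH:6]=O`. I read the neighbours of each reacting atom. C5 sits between two nitrogens. One nitrogen is joined to it by a double bond and carries a methyl group. The other is an amino group. The third substituent on C5 is H5. In the other molecule, C1 carries three methyl groups and C6. C6 is a formyl carbon, with its oxygen and its own hydrogen.

Now I compare the two sides. On the right, the former H5 sits on C1 and C6 sits on C5. So C1-H5 forms and C6-C5 forms. C5-H5 breaks and C1-C6 breaks. Two bonds form and two break. I commit to that list. H5 has to travel from C5 to C1. C6 has to travel from C1 to C5. Each atom keeps its other neighbours: C5 keeps both nitrogens, C6 keeps its oxygen and its hydrogen, and C1 keeps its three methyl groups. The reacting atoms C1, C6, C5 and H5 form a ring of four atoms at the transition state. Three corners of that ring are carbons and the fourth is a hydrogen.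

Before I look at any number, I ask what a forecaster made of this drawing. The forecaster reasoned that nothing in these structures would make the step easy. The forecaster argued that C1-C6 would cost a great deal to stretch. It thought that C1 would gain nothing electronically from taking up H5. So the step should be hard. The transition state should lie late, with C1-C6 essentially gone by then. The forecaster pictured two stages on the way through this single transition state. The stretching of C1-C6 would come first. Only once that bond was largely broken would H5 begin to move. C5-H5 should start to break before C1-H5 forms, and C6-C5 should close last.

I keep all that in mind and turn to the calculation. Energies are given in electronic energy at B3LYP-D3(BJ)/def2-SVP in the gas phase, unless something else is named, and a barrier is counted from the complex of the two partners. The bond orders are of Wiberg's kind, in the IAO basis.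

I begin on the way up. I want the four changing bonds at one point of the climb, and I read each length beside its bond order. 27% into the stretch of the path in which the bonds change, the electronic energy at B3LYP-D3(BJ)/def2-SVP in the gas phase stands at 63.0 kcal/mol above the complex of the two partners; C1-H5 is 1.95 Å long (bond order 0.01), C6-C5 is 2.10 Å long (0.16), C5-H5 is 1.11 Å long (0.68), C1-C6 is 1.87 Å long (0.73).

Next I go to the top. Where does the transition state lie? The transition state lies at 42% of the stretch of the path in which the bonds change. The blind forecast that the transition state would be late does not hold: judged by how far the bond changes have come, the transition state is central.

What do the four bonds look like at that top? 42% into the stretch of the path in which the bonds change, the electronic energy at B3LYP-D3(BJ)/def2-SVP in the gas phase stands at 83.8 kcal/mol above the complex of the two partners; C1-H5 is 1.56 Å long (bond order 0.17), C6-C5 is 1.95 Å long (0.40), C5-H5 is 1.50 Å long (0.23), C1-C6 is 2.00 Å long (0.43). How do they stand against each other there? C5-H5 is further along than C1-C6 at the transition state. The blind forecast that H5 would begin to move only once C1-C6 was largely broken does not hold. C1-C6 is further along than C1-H5 at the transition state.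

Now the height of that saddle point. The calculation assigns it a barrier in electronic energy above the complex of the two partners at B3LYP-D3(BJ)/def2-SVP in the gas phase that comes to 83.8 kcal/mol. Beside it stands a barrier in electronic energy above the complex of the two partners at ωB97M-V/def2-TZVP//B3LYP-D3(BJ)/def2-SVP in the gas phase that comes to 88.3 kcal/mol. The blind forecast of 65.0 kcal/mol for the barrier in electronic energy above the complex of the two partners at B3LYP-D3(BJ)/def2-SVP in the gas phase was 18.8 kcal/mol too low.

Do the four bonds change together or one after the other? I take them in pairs. For the two bonds that break, C5-H5 reaches half of its change at 36% of the stretch of the path in which the bonds change, and C1-C6 reaches half of its change at 40% of that stretch. For the two bonds that form, C6-C5 reaches half of its change at 45% of that stretch, and C1-H5 reaches half of its change at 50% of that stretch. The blind forecast that C6-C5 would close last does not hold: C1-H5 lags behind it, both here and in bond order at the transition state. The blind forecast that the path would run in two stages does not hold: the path has a single stage. On the hydrogen itself, the forecast that C5-H5 would change before C1-H5 along the path has the numbers leaning in its favour: they put C5-H5 ahead, though not by enough on every measure for a firm call.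

I go past the top and look at the same four bonds once more. 98% into the stretch of the path in which the bonds change, the electronic energy at B3LYP-D3(BJ)/def2-SVP in the gas phase stands at 21.9 kcal/mol above the complex of the two partners; C1-H5 is 1.08 Å long (bond order 0.81), C6-C5 is 1.55 Å long (0.93), C5-H5 is 2.18 Å long (0.01), C1-C6 is 2.63 Å long (0.04). At 98% of that stretch the path is not yet at its end: the energy there lies 16.7 kcal/mol above the minimum at the product end of the path. The step closes with a reaction energy in electronic energy between the minima at the two ends of the path at B3LYP-D3(BJ)/def2-SVP in the gas phase that comes to 5.2 kcal/mol.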